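Let us take the bonds in `C[C:9]#[N+:7][S-:4].CCS(=O)(=O)[C:1]#[N:3]>>CCS(=O)(=O)[c:1]1[s:4][n:7][c:9](C)[n:3]1`: C9-N3 and S4-C1 form, and no bond breaks outright. C9-N7 and N3-C1 are drawn as triple bonds on the left and as ring bonds on the right. The product ring has five members. The step drawn here, read from left to right, is a 1,3-dipolar cycloaddition of a nitrile sulfide to a nitrile. Partner A is `C[C:9]#[N+:7][S-:4]`, which bears S4, N7 and C9, and partner B is `CCS(=O)(=O)[C:1]#[N:3]`, which bears C1 and N3. On the board, a methyl group sits on C9 and an ethylsulfonyl group on C1, and partner A carries a formal positive charge on N7 and a formal negative charge on S4.

What do we want to know from here? How far apart are the reacting atoms at the saddle point, how far has each new bond come, and where between reactant and product does that point lie? Which frontier orbitals face each other across the narrower gap? What does it cost to bend each partner into shape? And how high is the climb?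

We start with geometry. The saddle point shows lengths of 2.37 Å for C9-N3 and 2.40 Å for S4-C1 at the transition state. Then come C9-N3 measuring 1.38 Å at the product end of the path and S4-C1 measuring 1.73 Å.

Distances alone leave us wanting a yardstick for progress, and the bond orders are of Wiberg's kind, in the IAO basis, at B3LYP-D3(BJ)/def2-SVP. The saddle point has C9-N3 with a bond order of 0.16 at the transition state and S4-C1 with a bond order of 0.33. For the two bonds drawn as triple bonds, the calculation has C9-N7 with a bond order of 2.33 and N3-C1 with a bond order of 2.59. C9-N3 stands at 12% of its change in bond order, and S4-C1 stands at 23% of its change in bond order. On average the two forming bonds stand at 17% of their change in bond order. We also note a synchronicity of 0.68 at the transition state. Where does that leave the saddle point on the path? This is an early transition state.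

Now to energies: the level is ωB97M-V/def2-TZVP//B3LYP-D3(BJ)/def2-SVP in the gas phase and the energies are given in free energy (harmonic, 1 atm), unless something else is named; a barrier is counted from the separated molecules. We have two possible pairings of frontier orbitals to compare, and the gap from the HOMO of partner B to the LUMO of partner A at B3LYP-D3(BJ)/def2-SVP, 8.9 eV, is larger than the gap from the HOMO of partner A to the LUMO of partner B at B3LYP-D3(BJ)/def2-SVP, 4.5 eV. What about the bending? The electronic distortion energy of partner B at B3LYP-D3(BJ)/def2-SVP in the gas phase, 5.9 kcal/mol, is smaller than that of partner A, 11.0 kcal/mol. Once bent into shape, the partners meet with an electronic interaction energy of -23.0 kcal/mol between the two distorted partners at the transition state at B3LYP-D3(BJ)/def2-SVP in the gas phase.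

How high is the climb, then? The calculation gives a barrier in free energy (harmonic, 1 atm) above the separated molecules at ωB97M-V/def2-TZVP//B3LYP-D3(BJ)/def2-SVP in the gas phase that comes to 11.1 kcal/mol. And where does the step end? It closes with a reaction energy of -49.3 kcal/mol in free energy (harmonic, 1 atm) between the separate, relaxed molecules of the two sides at ωB97M-V/def2-TZVP//B3LYP-D3(BJ)/def2-SVP in the gas phase.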